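The reaction `[CH:4]#[N+:6][CH2-:9].Fc1ccc([C:2]#[CH:8])cc1>>Fc1ccc([C:2]2=[CH:8][CH:4]=[N:6][CH2:9]2)cc1` joins `[CH:4]#[N+:6][CH2-:9]` to the terminal alkyne `[CH:8]#[C:2]c1ccc(F)cc1`. The 4-fluorophenyl group sits on C2, and C8, the other alkyne carbon, carries hydrogen. In the tert-butyl member, `[CH:8]#[C:2]C(C)(C)C` takes the place of this alkyne, with the tert-butyl group on the same C2. Two bonds form, C4-C8 and C9-C2. The varied group stands directly on an atom of the new bond C9-C2, and C8 lies next to that atom. The product `Fc1ccc(C2=CC=NC2)cc1` holds a five-membered ring.

From the structures one would expect conjugation of the aryl ring with the triple bond to shrink the frontier gap. The forecaster reasoned that the ring could also spread out partial charges in the transition state. It thought that the para fluorine would barely perturb this effect. The forecaster reasoned that the tert-butyl group would offer no pi system for such charges. It expected that group to obstruct the approach of C9 at C2, whereas the flat aryl ring could turn aside. The forecaster concluded that the 4-fluorophenyl member should have the lower barrier, and it guessed a size for the gap.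

What follows is electronic energy at ωB97M-V/def2-TZVP on geometries from B3LYP-D3(BJ)/def2-SVP in the gas phase, with each barrier counted from the separated molecules, wherever nothing else is named. On the order of the two members, the blind forecast that the 4-fluorophenyl member would have the lower barrier holds: the barrier in electronic energy above the separated molecules at ωB97M-V/def2-TZVP//B3LYP-D3(BJ)/def2-SVP in the gas phase for the 4-fluorophenyl member, 9.2 kcal/mol, is lower than that for the tert-butyl member, 11.4 kcal/mol. The blind forecast of 3.0 kcal/mol for the gap by which the 4-fluorophenyl member would lie below the other, both barriers taken in electronic energy above the separated molecules at ωB97M-V/def2-TZVP//B3LYP-D3(BJ)/def2-SVP in the gas phase, came out 0.8 kcal/mol too large, which counts as a hit. In the calculation, the barrier in electronic energy above the separated molecules at ωB97M-V/def2-TZVP//B3LYP-D3(BJ)/def2-SVP in the gas phase of the 4-fluorophenyl member lies 2.2 kcal/mol below that of the tert-butyl member.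

The transition states come next. The bond orders are of Wiberg's kind, in the IAO basis and the charges are IAO charges, at B3LYP-D3(BJ)/def2-SVP. The transition state is early in both members. C9-C2 carries the varied group, and C4-C8 closes the other side of the ring. For these two bonds, C4-C8 and C9-C2 are about equally far along at the transition state of the tert-butyl member. Across the two members, the two members are about the same in the share of its change in bond order that C4-C8 has made, the share of its change in bond order that C9-C2 has made, the charge on C4 and the charge on C2, all at the transition state. At C8, next to the varied group, the charge on C8 at the transition state of the 4-fluorophenyl member, -0.21 e, is more positive than that at the transition state of the tert-butyl member, -0.24 e. The optimised structures show C9 with a charge of -0.22 e at the transition state of the 4-fluorophenyl member, beside C9 with a charge of -0.24 e at the transition state of the tert-butyl member.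

Where the step ends, the reaction energy in electronic energy between the separate, relaxed molecules of the two sides at ωB97M-V/def2-TZVP//B3LYP-D3(BJ)/def2-SVP in the gas phase for the tert-butyl member, -94.8 kcal/mol, and that for the 4-fluorophenyl member, -95.7 kcal/mol, are about the same. For comparison, the barrier in electronic energy above the separated molecules at B3LYP-D3(BJ)/def2-SVP in the gas phase for the tert-butyl member, 8.9 kcal/mol, is higher than that for the 4-fluorophenyl member, 6.4 kcal/mol.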